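`C/[CH:7]=[C:1](\C(N)=O)[O:5][C:4](=O)O`

A methyl group and one hydrogen sit on the alkene carbon C7, and a primary amide group and the oxygen O5 sit on the alkene carbon C1, in the step `C/[CH:7]=[C:1](\C(N)=O)[O:5][C:4](=O)O>>C[CH:7]([C:4](=O)O)[C:1](C(N)=O)=[O:5]`. The steps of one class all share one pattern of changing bonds between the same elements; in this step a carbon-carbon bond forms, a carbon-oxygen bond breaks, a carbon-oxygen single bond becomes a double bond and a carbon-carbon double bond becomes a single bond; the members are steps that start from one molecule, taken from a public data set and computed anew. For the class it counts which bonds change and which of them share an atom, nothing else in the molecule; no member has more than 10 non-hydrogen atoms. The reactant `C/[CH:7]=[C:1](/[O:5][C:4](=O)O)C(N)=O` is an enol carbonate, a monoester of carbonic acid whose ester oxygen is O5. O5 links C1 to C4, and C4 carries, besides O5, a doubly bonded oxygen and a hydroxyl group. The amide carbon is attached directly to C1, and its nitrogen bears two hydrogens. In the drawing, C7 and C4 are not bonded to each other: the shortest path between them runs through C1 and O5 and counts three bonds. The step takes the unit built on C4 from the oxygen O5 to the carbon C7. The new bond C7-C4 forms, and C4-O5 breaks. C1-O5 rises to a double bond, and C7-C1 drops to a single bond. At the saddle point, C7, C1, O5 and C4 make up a ring of four atoms. The product `C[CH:7]([C:4](=O)O)[C:1](=[O:5])C(N)=O` is a beta-keto acid with a ketone at C1, whose carbonyl oxygen is O5, directly attached to the amide group. C7 is now a saturated carbon bearing the methyl group, one hydrogen, the new carboxylic acid group around C4 and the ketone carbon C1. These are four different substituents, which makes C7 a stereocentre, drawn with no configuration. On geometries from B3LYP-D3(BJ)/def2-SVP throughout: electronic energies in the gas phase, with barriers from the minimum at the reactant end of the path. The barrier of this step: 56.3 kcal/mol at B3LYP/def2-SVP; 56.4 kcal/mol at B3LYP-D3(BJ)/def2-SVP; the move, +0.1 kcal/mol. The 82 steps of its class computed alike show -0.6 kcal/mol in the median for that change, eight of ten between -1.8 kcal/mol and -0.1 kcal/mol: this step lies over the upper end of that span. The class's median move, -0.6 kcal/mol, is smaller than the allowance, so it is the allowance that counts; for a next step computed alike expect the barrier at B3LYP-D3(BJ)/def2-SVP within 1.2 kcal/mol of its barrier at B3LYP/def2-SVP plus the class's median: the sum lay that near in eight of ten or more of the steps counted. 0.1 kcal/mol is this step's miss with nothing added, 0.7 kcal/mol its miss with the median added (56.3 kcal/mol gives 55.7 kcal/mol, against 56.4 kcal/mol at B3LYP-D3(BJ)/def2-SVP); the second is within the allowance; on this step the median added makes the miss larger, not smaller; the allowance is the greater distance from the median to an end of the span, so a step past the end nearer the median may still lie within it. The 82 steps counted include this step.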